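Student: How do the four ways of joining these two molecules compare?

Tutor: Let us begin with what the drawings tell us. One molecule is `Br[C:6]([CH:1]=[CH2:9])=[CH2:7]`, a chain of four carbons, C7, C6, C1 and C9, with a double bond at each end of the chain. Bromine sits on C6, next to the methylene end C7. The other methylene end, C9, is attached to C1, which bears hydrogen and no bromine. The other molecule is `COC(=O)[C:3](F)=[CH2:8]`. Its double bond joins C3 and C8: C3 carries fluorine and the ester group, and C8 is a plain methylene end.

The chain can meet this double bond in two ways, and each way closes a six-membered ring. In the para pairing, drawn as `Br[C:6]([CH:1]=[CH2:9])=[CH2:7].COC(=O)[C:3](F)=[CH2:8]>>COC(=O)[C@:3]1(F)[CH2:9][CH:1]=[C:6](Br)[CH2:7][CH2:8]1`, C9-C3 and C7-C8 form. In the meta pairing, drawn as `Br[C:6]([CH:1]=[CH2:9])=[CH2:7].COC(=O)[C:3](F)=[CH2:8]>>COC(=O)[C@:3]1(F)[CH2:7][C:6](Br)=[CH:1][CH2:9][CH2:8]1`, C9-C8 and C7-C3 form. In both pairings C1-C6 rises to a double bond. C9-C1 drops to a single bond, C6-C7 drops to a single bond and C3-C8 drops to a single bond. Within a pairing the same bonds change, and the paths go by the names endo and exo. That gives four paths: endo para, exo meta, exo para and endo meta.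

What might one guess from the structures alone? The forecaster reasoned that the ester would pull electrons from its double bond. It reasoned that the bromine should weight the chain's highest occupied orbital toward C7. The forecaster thought that the largest coefficient of the lowest empty orbital should sit on C8. It judged that C7 should meet C8 and C9 should meet C3. The forecaster expected that the meta pairing would be electronically mismatched and would join C3 to the end beside the bromine-bearing carbon. It expected that both meta paths would lie above both para paths. Within the para pair, the endo ester should gain a little from overlap of its carbonyl with the inner carbons of the chain. Within the meta pair, an endo ester would sit under C6 and its bromine, and that contact would outweigh the endo gain. The forecaster expected that the barriers would rise from endo para through exo para and exo meta to endo meta.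

What follows is electronic energy at ωB97M-V/def2-TZVP on geometries from B3LYP-D3(BJ)/def2-SVP in the gas phase wherever nothing else is named, with each barrier counted from the separated molecules. The blind forecast that the barriers would rise in the order the endo para path, the exo para path, the exo meta path and the endo meta path stays open: the calculation does not settle it: in rising order of the barrier in electronic energy above the separated molecules at ωB97M-V/def2-TZVP//B3LYP-D3(BJ)/def2-SVP in the gas phase: the endo para path, 18.5 kcal/mol, and the exo para path, 18.6 kcal/mol, and the endo meta path, 18.8 kcal/mol, and the exo meta path, 19.2 kcal/mol, about the same.

Take the two para paths side by side: the barrier in electronic energy above the separated molecules at ωB97M-V/def2-TZVP//B3LYP-D3(BJ)/def2-SVP in the gas phase of the exo para path and that of the endo para path lie 0.1 kcal/mol apart, which counts as about the same. The endo para path and the exo para path lie too close to name a winner. The meta paths come next. The barrier in electronic energy above the separated molecules at ωB97M-V/def2-TZVP//B3LYP-D3(BJ)/def2-SVP in the gas phase of the exo meta path and that of the endo para path lie 0.7 kcal/mol apart, which counts as about the same. The barrier in electronic energy above the separated molecules at ωB97M-V/def2-TZVP//B3LYP-D3(BJ)/def2-SVP in the gas phase of the endo meta path and that of the endo para path lie 0.3 kcal/mol apart, which counts as about the same. Over all four paths, the calculation finds a range of 0.7 kcal/mol between the lowest and the highest value of the barrier in electronic energy above the separated molecules at ωB97M-V/def2-TZVP//B3LYP-D3(BJ)/def2-SVP in the gas phase in the series.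

Now the saddle points and their two new bonds. Charges are IAO charges and bond orders are Wiberg bond orders in the IAO basis, at B3LYP-D3(BJ)/def2-SVP. The optimised structure has C9-C3 at 2.48 Å and C7-C8 at 2.08 Å at the transition state of the endo para path, and at the transition state of the endo para path, C9-C3 is less advanced than C7-C8. Turning to the meta pairing, C9-C8 at the transition state of the exo meta path, 2.13 Å, is shorter than C7-C3, 2.42 Å. Back on the para side, C9-C3 at the transition state of the exo para path, 2.48 Å, is longer than C7-C8, 2.09 Å, and at the transition state of the exo para path, C7-C8 is further along than C9-C3. On the meta side again, C7-C3 at the transition state of the endo meta path, 2.41 Å, is longer than C9-C8, 2.11 Å. As for the position of these saddle points along the way, the transition state is early in all four paths.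

Charges can be compared across the paths too: in rising order of the charge on C7 at the transition state: the endo meta path, -0.28 e, and the exo meta path, -0.28 e, about the same; the endo para path, -0.25 e, and the exo para path, -0.25 e, about the same.

Finally the products: in rising order of the reaction energy in electronic energy between the separate, relaxed molecules of the two sides at ωB97M-V/def2-TZVP//B3LYP-D3(BJ)/def2-SVP in the gas phase: the endo para path, -50.6 kcal/mol, and the exo para path, -50.6 kcal/mol, and the endo meta path, -50.0 kcal/mol, and the exo meta path, -50.0 kcal/mol, about the same.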